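`C=C/[CH:3]=[N+:4](/C)[CH2-:2].NC(=O)[CH:6]=[CH2:7]`

Five atoms stand in the ring in which the bonds change, C2, N4, C3, C6 and C7, and the reaction as drawn is `C=C/[CH:3]=[N+:4](/C)[CH2-:2].NC(=O)[CH:6]=[CH2:7]>>C=C[C@H:3]1[N:4](C)[CH2:2][CH2:7][C@@H:6]1C(N)=O`. The step drawn here, read from left to right, is a 1,3-dipolar cycloaddition of an azomethine ylide to an alkene.

In `C=C/[CH:3]=[N+:4](/C)[CH2-:2]`, N4 is the middle atom of a chain of three, C3, N4 and C2. N4 carries a formal positive charge and a methyl group, and it is doubly bonded to C3. C2 is a methylene end with a formal negative charge. C3 also carries a vinyl group. In `NC(=O)[CH:6]=[CH2:7]`, C6 and C7 are the two carbons of the double bond, C6 bears the carbamoyl group, and C7 is a methylene end.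

Two bonds form, C3-C6 and C2-C7. C3-N4 drops to a single bond, and so does C6-C7. In `C=C[C@H:3]1[N:4](C)[CH2:2][CH2:7][C@@H:6]1C(N)=O`, the ring runs from N4 to C2, C7, C6 and C3 and back to N4, the vinyl group stays on C3, the carbamoyl group stays on C6, and no atom carries a formal charge. The drawing also fixes the arrangement at C3 and C6, which are stereocentres.

Energies are given in electronic energy at B3LYP-D3(BJ)/def2-SVP in the gas phase and a barrier is counted from the complex of the two partners, unless something else is named. Bond orders are Wiberg bond orders in the IAO basis. How high is the barrier of this step? The calculation finds a barrier that comes to 1.6 kcal/mol in electronic energy above the complex of the two partners at B3LYP-D3(BJ)/def2-SVP in the gas phase. Beside it stands a barrier that comes to 2.5 kcal/mol in electronic energy above the complex of the two partners at ωB97M-V/def2-TZVP//B3LYP-D3(BJ)/def2-SVP in the gas phase.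

Where does the transition state lie? The two forming bonds have made 18% of their change in bond order at the transition state, on average: by that measure (under 40% early, over 60% late) it is early; where it lies on the way, in per cent of the stretch, is another measure. On that other measure, 19% of the stretch of the path in which the bonds change lies before the transition state. The transition state is endo, with the carbamoyl group as the reference group, and in it the carbonyl of that group is s-cis to the reacting C6-C7 double bond.

Do C2-C7 and C3-C6 change together, or one after the other? Along the path C2-C7 changes before C3-C6. C2-C7 reaches half of its change at 32% of the stretch of the path in which the bonds change. Then C3-C6 reaches half of its change at 67% of that stretch. Along the path the bonds change in one stage.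

The atoms to look at now are C2 and C7, and C3 and C6. In the calculation, at 25% of the stretch of the path in which the bonds change, the electronic energy at B3LYP-D3(BJ)/def2-SVP in the gas phase is 1.4 kcal/mol above the complex of the two partners, with C3-C6 at 2.69 Å (bond order 0.16), C2-C7 at 2.19 Å (0.40).

The same two bonds, C3-C6 and C2-C7, are the ones to read next. On the computed path, at 97% of that stretch the energy is -38.5 kcal/mol, with C3-C6 at 1.67 Å (bond order 0.86), C2-C7 at 1.55 Å (0.98). The path goes on beyond the point at 97% of that stretch: the energy there is still 10.1 kcal/mol above the minimum at the product end of the path. The step has a reaction energy of -48.6 kcal/mol in electronic energy between the minima at the two ends of the path at B3LYP-D3(BJ)/def2-SVP in the gas phase. For steps of this kind the more reliable ωB97M-V/def2-TZVP puts the reaction energy about 9 kcal/mol lower than B3LYP-D3(BJ)/def2-SVP does, which would make it about -58 kcal/mol for this step.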